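The forecaster had the drawn structures, the bonds that change, the level and the medium in front of it, and it had no number from the calculation. The step as drawn is `CC(=O)N[c:11]1[cH:10]cc[c:6]([O:1][CH2:4][CH:3]=[CH2:5])[cH:8]1>>CC(=O)N[C:11]1=[CH:10]C=C[C:6](=[O:1])[C@H:8]1[CH2:5][CH:3]=[CH2:4]`. As drawn, from left to right, this step is a Claisen-type [3,3]-sigmatropic rearrangement of an allyl vinyl or allyl aryl ether, sulfide or amine.

Read it the way you would read any scheme. In the starting ether, C6 belongs to the benzene ring and carries O1, and O1 carries the allyl chain C4, C3, C5, with the double bond between C3 and C5. C8 is the ring carbon between C6 and C11. C11 carries the nitrogen of the acetamido group, and C10 is its other ring neighbour. In the product the chain hangs from C8 through C5. C8-C5 forms and O1-C4 breaks. C6-O1 rises to a double bond, so C6 becomes a ketone carbon. C4-C3 rises to a double bond and C3-C5 drops to a single bond. In the ring, C10-C11 rises to a double bond, while C8-C6 and C11-C8 each drop to a single bond.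

From this drawing alone the forecaster started with the barrier. The forecaster reasoned that the nitrogen lone pair should push electron density into the ring at C8, and that this should make C8 a better partner for C5. It reasoned that giving up the benzene ring at the saddle point should cost energy. The forecaster guessed a barrier from these two effects.

The two changing bonds came next. The forecaster expected O1-C4 to be stretched by more than C8-C5 would be shortened, because the carbon-oxygen bond should start out shorter and the ring should give up its benzene bonding before the new bond was well developed. The forecaster guessed a length for each bond, with C8-C5 the longer of the two.

Then there was the place of the saddle point on the path. The forecaster reasoned that the ring's bonds should reorganise a good way before the product, and that the product itself should be unstable, so it expected a transition state central on the path.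

Now the calculation. Energies are given in electronic energy with zero-point energy at B3LYP-D3(BJ)/def2-TZVP//B3LYP-D3(BJ)/def2-SVP in the gas phase and a barrier is counted from the minimum at the reactant end of the path, unless something else is named. For the climb out of the ether, the calculation has a 28.9 kcal/mol barrier above the minimum at the reactant end of the path, in electronic energy with zero-point energy at B3LYP-D3(BJ)/def2-TZVP//B3LYP-D3(BJ)/def2-SVP in the gas phase. The blind forecast of 30.0 kcal/mol for the barrier in electronic energy with zero-point energy above the minimum at the reactant end of the path at B3LYP-D3(BJ)/def2-TZVP//B3LYP-D3(BJ)/def2-SVP in the gas phase came out 1.1 kcal/mol too high, which counts as a hit. For the step as a whole, the computed figure is an 8.0 kcal/mol reaction energy between the minima at the two ends of the path, in electronic energy with zero-point energy at B3LYP-D3(BJ)/def2-TZVP//B3LYP-D3(BJ)/def2-SVP in the gas phase.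

On to the geometry. At the saddle point O1, C4, C3, C5, C8 and C6 form a ring of six atoms, and they lie roughly as in the chair form of cyclohexane. The new bond ends up as C8-C5 measuring 1.57 Å at the product end of the path, and the optimised saddle point has C8-C5 measuring 2.20 Å at the transition state. The forecast of 2.20 Å for C8-C5 came out exactly right, which counts as a hit.

Across the ring sits the carbon-oxygen bond, with O1-C4 measuring 1.42 Å at the reactant end of the path. The saddle point stretches it to O1-C4 measuring 2.10 Å at the transition state. The forecast of 2.00 Å for O1-C4 came out 0.10 Å too short, which counts as a hit.

Lengths are one measure, and electron sharing is another. By bond order is meant the Wiberg bond order in the IAO basis, by charge the IAO charge, at B3LYP-D3(BJ)/def2-SVP. The two bonds in play carry a C8-C5 bond order of 0.37 at the transition state and an O1-C4 bond order of 0.30. Along the allyl chain the computed structure has a C4-C3 bond order of 1.51 and a C3-C5 bond order of 1.43. At the oxygen end of the ring it has a C6-O1 bond order of 1.43 and a C8-C6 bond order of 1.18. Out beyond the six-atom ring, towards the acetamido group, stand a C11-C8 bond order of 1.22 and a C10-C11 bond order of 1.48.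

The charges on the two ends of the breaking bond are worth a look as well. The oxygen goes from O1 with a charge of -0.33 e at the reactant end of the path to O1 with a charge of -0.45 e at the transition state. Its partner goes from C4 with a charge of -0.04 e at the reactant end of the path to C4 with a charge of -0.14 e at the transition state.

That leaves the course of the path. The path runs in one stage. Along the path O1-C4 changes before C8-C5. C8-C5 has covered 40% of the way to its product bond order at the transition state, and O1-C4 has covered 68% of the way to its product bond order. The two forming and breaking bonds have made 54% of their change in bond order on average. The blind forecast that the transition state would be central holds: the saddle point is central.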